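`C/[N+:4]([O-:3])=[CH:2]/C1CC1.C[C:9]#[C:7]CO>>C[N:4]1[O:3][C:7](CO)=[C:9](C)[C@H:2]1C1CC1`

`C/[N+:4]([O-:3])=[CH:2]/C1CC1.CS[C:7]#[C:9]C>>CS[C:7]1=[C:9](C)[C@@H:2](C2CC2)[N:4](C)[O:3]1`

One class holds both reactions shown: taken from left to right as drawn, either one is a 1,3-dipolar cycloaddition of a nitrone to an alkyne.

The hydroxymethyl member and the methylthio member start from one and the same nitrone: N4 carries a methyl group and O3, C2 carries a cyclopropyl ring, and a double bond joins C2 and N4, with a positive formal charge on N4 and a negative one on O3. Its partner on the left-hand side of each reaction is an alkyne, with a triple bond between C7 and C9 and a methyl group on C9. On the right-hand side of each stands a single molecule with a ring of five atoms: C2, N4, O3, C7 and C9. Two bonds are new there, C2-C9 and O3-C7. No bond breaks in either reaction: C2-N4 drops to a single bond, C9-C7 goes from triple to double, and the formal charges are gone. The one group changed is the one on C7. In the hydroxymethyl member C7 carries a carbon that bears a hydroxyl group, with that oxygen two bonds away from C7. In the methylthio member C7 carries a sulfur that bears a methyl group. In each member the group sits directly on C7 on both sides: on an alkyne carbon on the left, and on the ring carbon bonded to O3 on the right.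

Which member has the lower, that is the more negative, reaction energy is said only for differences above 1.0 kcal/mol; one definition serves both members: right-hand side less left-hand side, taken between the separate, relaxed molecules of the two sides; gas phase and electronic energy are common to the four reaction energies; the same structures, those optimised at B3LYP-D3(BJ)/def2-SVP, are used at both levels.

For the reaction energy at B3LYP/def2-SVP the calculation returns -39.7 kcal/mol for the hydroxymethyl member and -38.6 kcal/mol for the methylthio member; the hydroxymethyl member's reaction energy is the lower of the two, by 1.1 kcal/mol.

The reaction energies at B3LYP-D3(BJ)/def2-SVP are -48.7 kcal/mol (the hydroxymethyl member) and -48.2 kcal/mol (the methylthio member): a difference of 0.5 kcal/mol, too close to call.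

The difference, the methylthio member's reaction energy less the hydroxymethyl member's, is what a formal exchange would cost or give: the methylthio member's reaction forwards together with the hydroxymethyl member's backwards.

Putting B3LYP-D3(BJ)/def2-SVP in place of B3LYP/def2-SVP shifts the hydroxymethyl member's reaction energy by -9.0 kcal/mol and the methylthio member's by -9.6 kcal/mol; the difference between the two changes by 0.6 kcal/mol, from +1.1 kcal/mol to +0.5 kcal/mol.

Within the class (482 counted pairs from 461 reactions), the median sizes are 6.6 kcal/mol for the shift of a reaction energy and 0.6 kcal/mol for the change of a difference; in eight pairs out of ten the change stays at 1.2 kcal/mol or less; 345 pairs can be ranked at B3LYP/def2-SVP, and at B3LYP-D3(BJ)/def2-SVP the ranking is unchanged in 291, reversed in 1 and lost, as too close, in 53; the pairs counted for the class include this pair.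

Looking ahead to the next pair of this class, take the difference as it stands at B3LYP/def2-SVP and use that value at B3LYP-D3(BJ)/def2-SVP: eight pairs out of ten stay within 1.2 kcal/mol; the ranking is kept in 291 of 345 ranked pairs; for a single reaction energy the median shift is 6.6 kcal/mol: at least twice a difference's 0.6 kcal/mol; the counts compare one setting with the other and give no verdict on either level.

This pair: a change of 0.6 kcal/mol in the difference, within the 1.2 kcal/mol that covers eight pairs in ten; and a ranking is possible at B3LYP/def2-SVP (the hydroxymethyl member lower) but not at B3LYP-D3(BJ)/def2-SVP.

How often such an estimate holds was counted on some computed cases of the class; for further cases it may hold less often.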